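The substrate, `c1cc2c(/C=N/[C@@H]([C:7](=O)[O-:4])CC(C)C)c[nH]c2cc1`, carries its charge on the carboxylate group: O4 sits on C7, and C7 is bonded to the stereocentre that bears the imine nitrogen and the isobutyl group. The imine carbon carries an indole ring. The fluorobenzyl bromide, `c1cc(F)ccc1[CH2:8][Br:9]`, has C8 as a methylene carbon between Br9 and the para-fluorophenyl ring. The products are drawn as `c1([CH2:8][O:4][C:7]([C@@H](CC(C)C)/N=C/c2c[nH]c3ccccc23)=O)ccc(cc1)F` and `[Br-:9]`. O4-C8 forms and C8-Br9 breaks. The drawing shows an SN2 attack on an alkyl halide by a carboxylate.

From the structures one would expect O4 to attack C8 from the back side, with bromide leaving in line. The forecaster reasoned that C8 would be nearly planar at the saddle point. The forecaster judged that a carboxylate would be delocalised and only a moderately strong nucleophile. Bromide should be a good leaving group and a much weaker base than the carboxylate, so the step should be clearly exothermic. The ring at C8 should overlap with the p-like orbital there and stabilise the transition state. The para fluorine should have little net effect. Favourable contacts between the partners would have to be given up for the in-line approach, which should raise the barrier somewhat. The forecaster concluded that these effects would fix the height of the barrier. An exothermic step should have a transition state somewhat early in bromide departure. The forecaster expected a clear stretch of C8-Br9 at that point. O4-C8 should remain clearly longer there than in the product.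

The computed reactant has C8-Br9 at 1.98 Å at the start of the path, and the computed product has O4-C8 of length 1.44 Å in the path's last minimum. The saddle point between them shows lengths of 2.08 Å for O4-C8 and 2.46 Å for C8-Br9 in the transition structure. As to the forming bond, the forecast of 2.05 Å for O4-C8 turned out 0.03 Å too short. The guess of 2.37 Å for C8-Br9 turned out 0.09 Å too short.

Charges and Wiberg bond orders are from GFN2-xTB. The transition state holds O4-C8 with a bond order of 0.28 at the saddle beside C8-Br9 with a bond order of 0.50. Within the carboxylate group the same structure has C7-O4 with a bond order of 1.40. Which partner gives up charge? The substrate has given up charge at the transition state, and the fluorobenzyl bromide has taken up charge at the transition state.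

A neural network potential named OrbMol v2 supplied energies and coordinates. Counting starts at the complex of both partners, in gas-phase electronic energy, if nothing else is said. For this step the computation yields a barrier of 13.0 kcal/mol. The blind guess of 12.0 kcal/mol for the barrier lay 1.0 kcal/mol too low. A single starting conformer lies behind the barrier. The potential aims to copy ωB97M-V with def2-TZVPD.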